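What is "the barrier" of the step `C[Si](C)(C)OC[C:6]#[CH:2].C[S:9][OH:1]>>C[Si](C)(C)OC/[CH:6]=[CH:2]/[S@@:9](C)=[O:1]`, given that one saddle point can be quoted as several different numbers?

The bonds to be made are C6-H1 and C2-S9, and the bond to be broken is O1-H1. C6-C2 is drawn triple in the alkyne and double in the product, and S9-O1 goes from single to double. H1 starts on O1 and ends on C6, the inner alkyne carbon, which carries the methylene group and, beyond it, the oxygen of the silyl ether. S9 keeps its methyl group and O1 and takes C2, the terminal alkyne carbon, as a new partner, while C2 keeps its own hydrogen. Five atoms are involved: C6, C2, S9, O1 and H1.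

The step drawn here, read from left to right, is a syn addition of a sulfenic acid to an alkyne over five centres, giving the vinyl sulfoxide.

Three questions stand open. How high is the saddle point above the separated molecules? What happens to that height when one kind of energy replaces another? And what happens to it when the level of theory changes on the same geometries?

Unless something else is named, an energy here is an electronic energy at ωB97M-V/def2-TZVP on geometries from B3LYP-D3(BJ)/def2-SVP in the gas phase, and a barrier is counted from the separated molecules. For this step the calculation finds a barrier of 13.1 kcal/mol above the separated molecules, in electronic energy at ωB97M-V/def2-TZVP//B3LYP-D3(BJ)/def2-SVP in the gas phase.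

The bare electronic energy is the starting point for the second question. Zero-point energy is the first term to enter, and with it the step has a barrier of 12.0 kcal/mol above the separated molecules, in electronic energy with zero-point energy at ωB97M-V/def2-TZVP//B3LYP-D3(BJ)/def2-SVP in the gas phase. Enthalpy is the next term, and the step then shows a barrier of 11.2 kcal/mol above the separated molecules, in enthalpy at ωB97M-V/def2-TZVP//B3LYP-D3(BJ)/def2-SVP in the gas phase. Moving on to free energy, the calculation arrives at a barrier of 24.9 kcal/mol above the separated molecules, in free energy (harmonic, 1 atm) at ωB97M-V/def2-TZVP//B3LYP-D3(BJ)/def2-SVP in the gas phase. The same comparison can be made on the geometry's own level, where at B3LYP-D3(BJ)/def2-SVP in the gas phase, free energy (harmonic, 1 atm) in place of electronic energy raises the barrier, counted from the separated molecules, by 11.8 kcal/mol.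

The treatment of low modes after Grimme gives each vibration an entropy between that of a harmonic oscillator and that of a free rotor, closer to the rotor the softer the vibration, while zero-point energy and enthalpy stay harmonic. With that treatment the step has a barrier of 25.4 kcal/mol above the separated molecules, in free energy (low modes after Grimme, 1 atm) at ωB97M-V/def2-TZVP//B3LYP-D3(BJ)/def2-SVP in the gas phase. The standard state is the last choice in this series. Changing it in the harmonic treatment yields a barrier of 23.0 kcal/mol above the separated molecules, in free energy (harmonic, 1 M) at ωB97M-V/def2-TZVP//B3LYP-D3(BJ)/def2-SVP in the gas phase. Changing it with the low modes treated as above yields a barrier of 23.5 kcal/mol above the separated molecules, in free energy (low modes after Grimme, 1 M) at ωB97M-V/def2-TZVP//B3LYP-D3(BJ)/def2-SVP in the gas phase.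

The third question keeps the geometries and changes the level. On the geometries optimised at B3LYP-D3(BJ)/def2-SVP, the saddle point's and those of the minima on both sides, the barrier in electronic energy above the separated molecules in the gas phase comes to 6.3 kcal/mol at B3LYP-D3(BJ)/def2-SVP, 16.1 kcal/mol at M06-2X/6-311+G(d,p), 15.9 kcal/mol at ωB97X-D/6-311+G(d,p), 11.2 kcal/mol at ωB97X-D/def2-SVP and 13.1 kcal/mol at ωB97M-V/def2-TZVP. Taken against the geometry's own level, in electronic energy in the gas phase, the change from B3LYP-D3(BJ)/def2-SVP to M06-2X/6-311+G(d,p)//B3LYP-D3(BJ)/def2-SVP raises the barrier, counted from the separated molecules, by 9.8 kcal/mol. Next, in electronic energy in the gas phase, the change from B3LYP-D3(BJ)/def2-SVP to ωB97X-D/6-311+G(d,p)//B3LYP-D3(BJ)/def2-SVP raises the barrier, counted from the separated molecules, by 9.6 kcal/mol. Then, in electronic energy in the gas phase, the change from B3LYP-D3(BJ)/def2-SVP to ωB97X-D/def2-SVP//B3LYP-D3(BJ)/def2-SVP raises the barrier, counted from the separated molecules, by 4.9 kcal/mol.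

Where does the step lead? The path closes with a -12.5 kcal/mol reaction energy between the minima at the two ends of the path, in electronic energy at B3LYP-D3(BJ)/def2-SVP in the gas phase. The step shows a -22.0 kcal/mol reaction energy between the minima at the two ends of the path, in electronic energy at ωB97M-V/def2-TZVP//B3LYP-D3(BJ)/def2-SVP in the gas phase.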